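Which bonds are new and which are gone in the step `COc1ccccc1C[C:5]#[CH:9].C[S:3][OH:7]>>COc1ccccc1C[C:5](=[CH2:9])[S@@:3](C)=[O:7]`, and what sits at its reacting atoms? On the left, C9 is the terminal carbon of an alkyne and carries one hydrogen, while C5, its partner in the triple bond, carries a methylene group. That methylene group links the alkyne to a benzene ring, and the ring carbon next to the point of attachment bears a methoxy group. In the second molecule, S3 carries a methyl group and O7, and O7 carries H7. As drawn, from left to right, this step is a syn addition of a sulfenic acid to an alkyne over five centres, giving the vinyl sulfoxide. Two bonds are new on the product side: C9-H7 and C5-S3. O7-H7 is gone, H7 having passed from O7 to C9, and C9-C5 drops to a double bond. In the one molecule on the right, C5 carries S3, the methylene group and C9, and C9 is a terminal carbon with two hydrogens. S3 carries the methyl group, C5 and O7. The sulfur-oxygen bond, single in the acid, is drawn double in the product, and S3 is drawn with a defined configuration. No formal charge is drawn on either side. Electronic energies in the gas phase are used throughout; a reaction energy is the difference between the separate, relaxed molecules of the two sides; the two levels differ in how the energy is computed, not in the structures: the geometries are those of B3LYP-D3(BJ)/def2-SVP. From B3LYP-D3(BJ)/def2-SVP to ωB97M-V/def2-TZVP this step's reaction energy goes from -28.9 kcal/mol to -32.1 kcal/mol; the shift is -3.2 kcal/mol. For this class (289 counted steps), shifts run from -5.1 kcal/mol to -2.8 kcal/mol in eight cases of ten, with a median of -4.4 kcal/mol; this step is among those counted and lies inside that span. With a further step of this class in hand, the class's rule gives that step's reaction energy at ωB97M-V/def2-TZVP as the one at B3LYP-D3(BJ)/def2-SVP less 4.4 kcal/mol, usually to within 1.6 kcal/mol (how far that span reaches from its median); that margin is on the change of level alone. Worked on this step, -28.9 kcal/mol less 4.4 kcal/mol makes -33.3 kcal/mol, where ωB97M-V/def2-TZVP gives -32.1 kcal/mol; the two values lie 1.2 kcal/mol apart, inside the margin.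

How often such an estimate holds was counted on some computed cases of the class; for further cases it may hold less often.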